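Notes to self on the formaldehyde insertion into the diynyl ether. The forecaster could see the two drawn structures, the list of bonds that change, the level and the medium; it saw no energy, no length and no bond order from the calculation. The whole step is `[O:9]=[CH2:1].C#C[O:6][C:8]#C>>C#C[O:6][CH2:1][O:9][C:8]#C`. To fix names, partner A is `[CH2:1]=[O:9]`, which bears C1 and O9, and partner B is `C#C[O:6][C:8]#C`, which bears O6 and C8. Reading the drawing: C1-O6 forms, O9-C8 forms, and O6-C8 breaks, so the methylene and its oxygen end up wedged between O6 and C8. The reacting atoms C1, O9, C8 and O6 make a ring of four atoms at the saddle point.

The reasoning behind the forecast, kept short. The forecaster reasoned that the lone pair on O6 pushes into the triple bond, so that C8 should carry some positive character and accept O9. It reasoned that O6 could attack C1 in turn, and that the two new bonds would help each other. The departure of O6 from C8 was expected to be eased because O6 would pick up its new bond while leaving. Against this, the forecaster argued that the small ring with an alkynyl carbon in it would demand bending at C8, and that the ether bond would be hard to break because of its conjugation. From that balance the forecaster guessed its barrier. For the geometry it expected the breaking bond to be stretched away from its resting length, and it expected the new bond from O9 to C8 to be still long. The forecaster judged both to be about midway, so it expected a central transition state.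

Now the calculation, geometry first. The ether bond starts as O6-C8 measuring 1.32 Å at the reactant end of the path, and the optimised saddle point has O6-C8 measuring 1.61 Å at the transition state. On that length, the forecast of 1.85 Å for O6-C8 was 0.24 Å too long. The new bond to the alkynyl carbon appears as O9-C8 measuring 1.55 Å, on its way to O9-C8 measuring 1.31 Å at the product end of the path. The blind forecast of 1.95 Å for O9-C8 at the transition state was 0.40 Å too long. For the remaining ring bond the saddle point shows C1-O6 measuring 1.89 Å.

How far along is each bond? A convention before anything else: charges are IAO charges and bond orders are Wiberg bond orders in the IAO basis, at B3LYP-D3(BJ)/def2-SVP. In those terms C1-O6 has covered 43% of the way to its product bond order at the transition state, O9-C8 has covered 61% of the way to its product bond order and O6-C8 has covered 45% of the way to its product bond order. Averaged, on average the three forming and breaking bonds stand at 50% of their change in bond order. As to where the saddle point sits on the path, the blind forecast that the transition state would be central holds: this is a central transition state.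

Energies come last, and the convention for them: what follows is electronic energy at ωB97M-V/def2-TZVP on geometries from B3LYP-D3(BJ)/def2-SVP in the gas phase wherever nothing else is named, with each barrier counted from the complex of the two partners. Splitting the climb between the partners, the 9.5 kcal/mol of electronic energy to distort partner A, the 40.4 kcal/mol of electronic energy to distort partner B and the electronic interaction energy of 2.5 kcal/mol between them add up to the barrier of 52.4 kcal/mol in electronic energy above the separated molecules at B3LYP-D3(BJ)/def2-SVP in the gas phase. The reaction itself comes with a -21.0 kcal/mol reaction energy in electronic energy between the minima at the two ends of the path at ωB97M-V/def2-TZVP//B3LYP-D3(BJ)/def2-SVP in the gas phase. The climb out of the complex is a 59.4 kcal/mol barrier in electronic energy above the complex of the two partners at ωB97M-V/def2-TZVP//B3LYP-D3(BJ)/def2-SVP in the gas phase. Set against this number, the blind forecast of 40.0 kcal/mol for the barrier in electronic energy above the complex of the two partners at ωB97M-V/def2-TZVP//B3LYP-D3(BJ)/def2-SVP in the gas phase was 19.4 kcal/mol too low.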